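`Br[C:8]#[N+:6][O-:2].O=C1CCC[CH:1]=[C:7]1Cl`

Question: what does exchanging the bromine on C8 for a cyano group do to the barrier of this cycloaddition, and what does each transition state look like?

Begin with the drawn structures. The bromo member is `Br[C:8]#[N+:6][O-:2].O=C1CCC[CH:1]=[C:7]1Cl>>O=C1CCC[C@H:1]2[O:2][N:6]=[C:8](Br)[C@@:7]12Cl`, and the cyano member is `N#C[C:8]#[N+:6][O-:2].O=C1CCC[CH:1]=[C:7]1Cl>>N#C[C:8]1=[N:6][O:2][C@H:1]2CCCC(=O)[C@@:7]12Cl`. In both, the ring partner `O=C1CCC[CH:1]=[C:7]1Cl` is a six-membered ring. Its C7 carries the chlorine atom and sits next to the carbonyl carbon, and its C1 carries a hydrogen atom. In the other partner C8 is bonded to N6, and N6 to O2. C8-C7 forms and O2-C1 forms, and the reacting atoms make a ring of five atoms at the transition state. The varied group stands directly on C8, an atom that gains a bond.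

From the structures the forecaster expected the cyano group to pull electrons out of the three-atom partner and to let it accept density from the ring partner. The forecaster reasoned that bending this linear partner at C8 would cost less with the cyano group, since charge gathering on C8 would be stabilised. Bromine was thought to gain less on either count, because its lone pairs would give back part of what it pulls away. The forecaster also pictured the thin cyano group approaching C7 with ease, whereas the bromine atom would come close to the chlorine atom. It reasoned that both effects would be moderate, so the cyano member would have the lower barrier by a clear gap.

For the energies, the level is ωB97M-V/def2-TZVP//B3LYP-D3(BJ)/def2-SVP in the gas phase and the energies are given in electronic energy, unless something else is named; a barrier is counted from the separated molecules. On the order of the two barriers: the blind forecast that the cyano member would have the lower barrier does not hold: the barrier in electronic energy above the separated molecules at ωB97M-V/def2-TZVP//B3LYP-D3(BJ)/def2-SVP in the gas phase for the cyano member, 14.1 kcal/mol, is higher than that for the bromo member, 8.9 kcal/mol. The blind forecast of 1.5 kcal/mol for the gap by which the cyano member would lie below the other, both barriers taken in electronic energy above the separated molecules at ωB97M-V/def2-TZVP//B3LYP-D3(BJ)/def2-SVP in the gas phase, came out 6.7 kcal/mol too large. From one member to the other, the barrier in electronic energy above the separated molecules at ωB97M-V/def2-TZVP//B3LYP-D3(BJ)/def2-SVP in the gas phase of the bromo member lies 5.2 kcal/mol below that of the cyano member.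

Now the transition states, beginning with the bond to C8. In the optimised structures, C8-C7 at the transition state of the bromo member, 2.27 Å, is longer than that bond at the transition state of the cyano member, 2.22 Å. For what comes next, the bond orders are of Wiberg's kind, in the IAO basis and the charges are IAO charges, at B3LYP-D3(BJ)/def2-SVP. Within the bromo member, O2-C1 and C8-C7 are about equally far along at the transition state of the bromo member, and at the transition state of the cyano member, C8-C7 and O2-C1 are about equally far along. The transition state is early in both members. On the substituted atom itself, the charge on C8 at the transition state of the bromo member, -0.11 e, is more negative than that at the transition state of the cyano member, 0.01 e. At the other end of the three-atom partner, the charge on O2 at the transition state of the bromo member, -0.30 e, is more negative than that at the transition state of the cyano member, -0.27 e. Elsewhere, the two members are about the same in the O2-C1 distance, the charge on C7 and the charge on C1, all at the transition state. As to where the step ends, the reaction energy in electronic energy between the separate, relaxed molecules of the two sides at ωB97M-V/def2-TZVP//B3LYP-D3(BJ)/def2-SVP in the gas phase for the cyano member, -45.3 kcal/mol, is higher than that for the bromo member, -51.2 kcal/mol. With the geometry's own energies, the barrier in electronic energy above the separated molecules at B3LYP-D3(BJ)/def2-SVP in the gas phase for the cyano member, 10.7 kcal/mol, is higher than that for the bromo member, 4.4 kcal/mol.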